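One bond has to be made in `C[S@@:7]([CH2:9][CH3:6])=[N:4]S(=O)(=O)c1ccco1>>[CH2:6]=[CH2:9].C[S:7][NH:4]S(=O)(=O)c1ccco1`, H6-N4, and two have to be broken, H6-C6 and C9-S7. The reactant is a neutral molecule built around S7, a sulfur atom drawn with a defined configuration. S7 carries a methyl group and an ethyl group, and a double bond joins it to N4. The ethyl group is attached through its methylene carbon C9; its terminal carbon, C6, bears H6 and two further hydrogens. N4 has no hydrogen of its own in the reactant and is bonded on its other side to a sulfonyl sulfur, which holds two oxygens and a furan ring attached at the carbon next to the ring oxygen. In the products, C6-C9 rises to a double bond, and these two carbons leave as ethene. The second product has a single bond between S7 and N4, and N4 now bears the former H6. We have computed 40 reactions of this reaction's class ourselves and counted them into a card (the numbers of one class's reactions, counted together); as drawn, each of them is a syn elimination of a sulfilimine over five centres, the nitrogen taking the beta hydrogen, giving an alkene and a sulfenamide; these reactions all start from an N-acylsulfilimine with an ethyl group or a tert-butyl group on sulfur, or an N-sulfonylsulfilimine with an ethyl group or a tert-butyl group on sulfur. Energies are electronic energies at ωB97M-V/def2-TZVP//B3LYP-D3(BJ)/def2-SVP in the gas phase; a barrier counts from the minimum at the reactant end of the path. Eight of ten barriers of the card lie between 30.0 kcal/mol and 35.7 kcal/mol; the median is 33.9 kcal/mol. The card's test on itself: each member is left out in turn and given the median of the others; the mean absolute error is 1.7 kcal/mol, and 70% of the estimates lie within two kcal/mol. Made without this reaction, the estimate is 33.7 kcal/mol. Computed, this reaction's barrier comes to 34.3 kcal/mol. Of the card's barriers eight in ten fill a range, and this one lies inside it. By 0.6 kcal/mol the estimate is too low: a miss smaller than the card's mean error, 1.7 kcal/mol. At the saddle point, for H6-N4 eight of ten of the card's reactions have 1.40 Å to 1.47 Å, the card estimates 1.43 Å, and the calculation gives 1.43 Å; for H6-C6 eight of ten of the card's reactions have 1.25 Å to 1.30 Å, the card estimates 1.28 Å, and the calculation gives 1.28 Å; for C9-S7 eight of ten of the card's reactions have 2.39 Å to 2.55 Å, the card estimates 2.41 Å, and the calculation gives 2.41 Å.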